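I start with the bonds in `C[Se@:5](=[O:7])[C@:6](C)(CCC1CC1)[CH3:8]>>C[Se:5][OH:7].C[C:6](CCC1CC1)=[CH2:8]`. H8-O7 has to form. H8-C8 has to break. C6-Se5 has to break. That is my list, and I commit to it. The step drawn here, read from left to right, is a selenoxide syn elimination.

Now I read the left side. Se5 carries a methyl group and O7. C6 holds Se5, a methyl group, C8 and a chain. The chain has two methylene units and ends in a three-membered ring. C8 is a methyl carbon on C6, and H8 is one of its hydrogens. I trace the line of bonds that matters: H8 to C8, C8 to C6, C6 to Se5, Se5 to O7. H8 has to move from C8 to O7.

Now the right side. I find two molecules there. One holds Se5 with its methyl group and O7, and O7 now carries the former H8. In the other, C6 and C8 are joined by a double bond. So C8-C6 rises to a double bond, while Se5-O7 drops to a single bond. The chain stays on C6, and the three-membered ring is drawn alike on both sides.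

That settles the structures. Next I need numbers along the path, and I fix the terms for them. The level is B3LYP-D3(BJ)/def2-SVP in the gas phase, the energies are given in electronic energy and a barrier is counted from the minimum at the reactant end of the path, unless something else is named. Also, by bond order is meant the Wiberg bond order in the IAO basis.

I look at H8-O7, H8-C8 and C6-Se5 on the way up. The point at 26% of the stretch of the path in which the bonds change has an electronic energy at B3LYP-D3(BJ)/def2-SVP in the gas phase of 9.3 kcal/mol above the minimum at the reactant end of the path, with 1.83 Å for H8-O7 (bond order 0.09), 1.12 Å for H8-C8 (0.85), 2.37 Å for C6-Se5 (0.64).

Where does the transition state lie? The transition state comes at 57% of the stretch of the path in which the bonds change.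

How far have the three bonds come there? Early or late is judged here by the bond orders: on average the three forming and breaking bonds have come 46% of their way at the transition state (early under 40%, late over 60%), which makes it central; the place on the way, in per cent of the stretch, is a second measure.

How high is that saddle point? The climb comes out as a 16.6 kcal/mol barrier above the minimum at the reactant end of the path, in electronic energy at B3LYP-D3(BJ)/def2-SVP in the gas phase. Beside it stands a 24.7 kcal/mol barrier above the minimum at the reactant end of the path, in electronic energy at ωB97M-V/def2-TZVP//B3LYP-D3(BJ)/def2-SVP in the gas phase.

Now the hydrogen in transit. Which of H8-C8 and H8-O7 has come further at the transition state? H8-C8 and H8-O7 are about equally far along at the transition state.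

And do H8-C8 and H8-O7 change one after the other, or in step? Along the path H8-C8 and H8-O7 change together. I note the overall shape as well: along the path the bonds change in one stage.

I move on past the saddle point. Again I read H8-O7, H8-C8 and C6-Se5. The point at 74% of the stretch of the path in which the bonds change has an electronic energy at B3LYP-D3(BJ)/def2-SVP in the gas phase of 6.9 kcal/mol above the minimum at the reactant end of the path, with 1.01 Å for H8-O7 (bond order 0.73), 1.70 Å for H8-C8 (0.14), 2.66 Å for C6-Se5 (0.16).

From the point at 74% of that stretch the energy has 14.5 kcal/mol yet to fall to the minimum at the product end of the path. The calculation gives a -7.6 kcal/mol reaction energy between the minima at the two ends of the path, in electronic energy at B3LYP-D3(BJ)/def2-SVP in the gas phase.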